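Let us start with what you can read straight off the drawing, the groups on and next to the reacting atoms, and here is the whole step: `CC(C)Oc1cccc(-[c:5]2[n:6][s:4][c:3](=O)[o:2]2)c1>>CC(C)Oc1cccc([C:5]#[N+:6][S-:4])c1.O=[C:3]=[O:2]`. What sits on C5? An aryl group: C5 is bonded directly to a benzene ring, and that benzene ring carries an isopropoxy group meta to the carbon that holds C5. What sits on C3? A carbonyl oxygen, doubly bonded, and no carbon substituent at all. S4 and O2 carry no group of their own; each is a ring atom with two ring neighbours. N6 is the same, a ring nitrogen with no hydrogen and no substituent. The heterocycle as drawn has five atoms, in the order C5, N6, S4, C3, O2, and O2 closes it back onto C5.

As drawn, from left to right, this step is a loss of carbon dioxide from a 1,3,4-oxathiazol-2-one to a nitrile sulfide.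

Now read the bonds. Which ones have to go? Two bonds break: C5-O2 and S4-C3. Those are the two ring bonds that tie the carbonyl carbon and its ring oxygen to the rest of the ring; cut both and the unit made of O2, C3 and the carbonyl oxygen comes away as carbon dioxide. Does any new bond form between atoms that were apart? None does: every atom in both products keeps partners it already had in the reactant. What happens to the bonds that survive? C3-O2 rises to a double bond, so C3 ends with two double bonds to oxygen. C5-N6 ends as a triple bond in the drawn product, with the aryl group still on C5. The nitrogen-sulfur bond stays, and S4 ends as a terminal atom. The product is drawn with a formal positive charge on N6 and a formal negative charge on S4, while the reactant carries no formal charges. The benzene ring and its isopropoxy group come through the step untouched, as drawn. And the count of molecules? One goes in, two come out.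

At B3LYP-D3(BJ)/def2-SVP in the gas phase: electronic energies, counted from the minimum at the reactant end of the path; a bond's progress is the share made of its change in Wiberg bond order between the path's two ends. This step's barrier is 32.8 kcal/mol and its reaction energy +7.8 kcal/mol. The saddle point in numbers: C5-O2 2.06 Å (bond order 0.26) and S4-C3 2.17 Å (bond order 0.55). The 44 steps of its class, computed alike, have a median of 62% for how far the two breaking bonds have come at the saddle point, and eight of ten lie between 61% and 63%; here it is 61% on the mean: this step lies at the lower edge of that span, within a point of its end. Up to a reaction energy of +8.6 kcal/mol, their median, these steps make up the less uphill half, with saddle points at a median of 62%; the other half at 62%: within a point of each other: in this class the two halves do not part; this step is of the less uphill half. Three classes, computed alike and ordered by their median reaction energies, each with that median and, behind it, the median of how far the bonds have come at its saddle points: a 1,3-dipolar cycloaddition of an azomethine ylide to an alkene, 258 steps: -43.0 kcal/mol, 27%; a 1,3-dipolar cycloaddition of an azide to an alkene, 434 steps: -21.0 kcal/mol, 35%; this step's class, 44 steps: +8.6 kcal/mol, 62%. Of every 100 steps of this step's class 100 have the bond in C5-O2's place further along at the saddle point, 0 the one in S4-C3's place, and in 0 the two are level or no call can be made; in this step C5-O2 is the further along. On a next step of this step's class allow for one point to either side of the class's median: eight of ten or more of its steps lie within that. B3LYP-D3(BJ)/def2-SVP puts this step's barrier too low: on the same geometries ωB97M-V/def2-TZVP gives 40.1 kcal/mol. ωB97M-V/def2-TZVP also gives this step a reaction energy of +16.7 kcal/mol, though it may overshoot there. At ωB97M-V/def2-TZVP the median reaction energy for this step's class would be about +18 kcal/mol in place of +8.6 kcal/mol. At ωB97M-V/def2-TZVP the median reaction energy for the 1,3-dipolar cycloaddition of an azomethine ylide to an alkene would be about -52 kcal/mol in place of -43.0 kcal/mol.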